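What does the transition state look like when these two molecules react, `[CH:6]#[N+:7][CH2-:1].CC(C)[C:2]1=[CH:5]CCC1>>CC(C)[C@:2]12CCC[C@H:5]1[CH2:1][N:7]=[CH:6]2`, and how high is the barrier?

Let us take it slowly, starting from the structures. On seeing them, the forecaster thought that the linear dipole would lie very high in energy and would be very reactive. As drawn, from left to right, this step is a 1,3-dipolar cycloaddition of a nitrile ylide to an alkene. Partner A is `[CH:6]#[N+:7][CH2-:1]`, which bears C1, C6 and N7, and partner B is `CC(C)[C:2]1=[CH:5]CCC1`, which bears C2 and C5. The drawn product holds a new five-membered ring with nitrogen in it, fused to the cyclopentane ring. C6-C2 and C1-C5 are the two bonds that form, C2-C5 drops to a single bond, and C6-N7 drops from a triple to a double bond. C2 carries the isopropyl group, while C5 carries one hydrogen.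

Now follow the reasoning. The forecaster reasoned that the filled orbital of the dipole would feed the empty orbital of the alkene. It reasoned that this filled orbital should be largest at C1, which is probably mistaken, since in a simple nitrile ylide that orbital is usually largest at the nitrile carbon, C6. The forecaster expected C1 to pair with C5, the less substituted and more open end of the alkene. It expected a short C1-C5 contact at the transition state. The forecaster expected C6-C2 to stay long, since C2 would become a quaternary carbon shielded by the isopropyl group. The forecaster reasoned that a reactive dipole meeting an electron-rich alkene should have a low intrinsic barrier. It reasoned that the substitution at C2 and the bending of the linear dipole would add some cost. The forecaster concluded that long forming bonds, an alkene still little distorted and a strongly exothermic reaction should mean an early transition state.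

Now we can turn to the calculation, and the two distances are the natural place to begin. The saddle point has C6-C2 measuring 2.43 Å at the transition state. The forecast of 2.65 Å for C6-C2 came out 0.22 Å too long. At the other end of the dipole, the optimised structure has C1-C5 measuring 2.43 Å. On that distance, the forecast of 2.20 Å for C1-C5 came out 0.23 Å too short. For scale, the two bonds settle into C6-C2 measuring 1.52 Å at the product end of the path and C1-C5 measuring 1.55 Å.

Distances are one measure of progress, and bond orders are another. The charges are IAO charges and the bond orders are of Wiberg's kind, in the IAO basis, at B3LYP-D3(BJ)/def2-SVP. In those terms the saddle point holds C6-C2 with a bond order of 0.23 at the transition state and C1-C5 with a bond order of 0.25. Beside them stand C2-C5 with a bond order of 1.60 and N7-C1 with a bond order of 1.45. At the transition state, C1-C5 and C6-C2 are about equally far along, with a synchronicity of 0.96 at the transition state. Set against the whole change, on average the two forming bonds stand at 25% of their change in bond order at the transition state. Concerning the place of the saddle point on the path, the blind forecast that the transition state would be early holds: this is an early transition state.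

Which way does charge go at that point? Partner A has given up 0.05 e of charge at the transition state, and partner B has taken up 0.05 e of charge at the transition state. And how do the two orbital gaps of the separate partners compare? The gap from the HOMO of partner B to the LUMO of partner A at B3LYP-D3(BJ)/def2-SVP, 5.8 eV, is smaller than the gap from the HOMO of partner A to the LUMO of partner B at B3LYP-D3(BJ)/def2-SVP, 6.4 eV.

Energies come next, and one convention applies to them. Unless something else is named, an energy here is an electronic energy at ωB97M-V/def2-TZVP on geometries from B3LYP-D3(BJ)/def2-SVP in the gas phase and a barrier is counted from the separated molecules. The whole step comes to a -76.0 kcal/mol reaction energy at ωB97M-V/def2-TZVP//B3LYP-D3(BJ)/def2-SVP in the gas phase, in electronic energy, between the separate, relaxed molecules of the two sides. So how high is the climb, and what goes into it? The 12.6 kcal/mol of electronic energy to distort partner A, the 6.4 kcal/mol of electronic energy to distort partner B and the electronic interaction energy of -12.5 kcal/mol between them add up to the barrier of 6.5 kcal/mol in electronic energy above the separated molecules at B3LYP-D3(BJ)/def2-SVP in the gas phase. On the geometries optimised at B3LYP-D3(BJ)/def2-SVP, the saddle point's and those of the minima on both sides, the barrier in electronic energy above the separated molecules in the gas phase comes to 6.5 kcal/mol at B3LYP-D3(BJ)/def2-SVP, 13.9 kcal/mol at B3LYP/6-31G(d), 4.9 kcal/mol at B3LYP-D3(BJ)/6-31G(d), 9.3 kcal/mol at ωB97X-D/6-311+G(d,p) and 9.4 kcal/mol at ωB97M-V/def2-TZVP. Concerning the last of those values, the blind forecast of 8.0 kcal/mol for the barrier in electronic energy above the separated molecules at ωB97M-V/def2-TZVP//B3LYP-D3(BJ)/def2-SVP in the gas phase came out 1.4 kcal/mol too low, which counts as a hit.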